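Here is the step: `n1c(cc(cc1Cl)NC(N(C[CH:7]=[CH2:3])c1n(C)nc(C)[c:4]1)=O)Cl>>Clc1cc(NC(N2C[CH:7][CH2:3][c:4]3c(C)nn(C)c32)=O)cc(Cl)n1`. I start with the neighbours of the reacting atoms. C4 is a pyrazole ring carbon and bears the radical. One ring neighbour of C4 carries a methyl group. The other carries a urea nitrogen. That nitrogen also holds the allyl group, with C3 as its terminal carbon and C7 as its inner carbon.

In kind, the step is a six-membered ring closure by an aryl radical onto an allyl group.

Now the bonds. C3-C4 forms. C3-C7 becomes a single bond. In the product, C3 is a methylene group between C4 and C7, and C7 bears the radical.

What should the structures lead one to expect? The forecaster reasoned that a radical of this aryl type would be very reactive. It expected a strongly exothermic addition with an early transition state and a long forming bond. It thought the tether would pull that bond slightly shorter than in an open addition. The forecaster argued that the tether would have to fold to bring C3 up to the radical orbital of C4. It reasoned that the five-membered ring would make that reach harder. The urea nitrogen should also pay in lost conjugation. These costs should raise the barrier over that of an open addition.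

Now I look at the transition state. The computed structure shows C3-C4 measuring 2.32 Å at the saddle, beside C3-C7 at 1.35 Å at the transition state. The forecast of 2.30 Å for C3-C4 ended up 0.02 Å too short.

I compare the alkene bond in the reactant, with C3-C7 of length 1.32 Å at the reactant end. The product has a C3-C7 separation of 1.50 Å in the path's last minimum, beside a C3-C4 separation of 1.50 Å at the path's product end.

Next I need the height.

The measure is gas-phase electronic energy, from the path's first minimum.

Both energies and geometries stem from a neural network potential, OrbMol v2.

The calculation returns a barrier of 4.9 kcal/mol. The blind forecast of 7.5 kcal/mol for the barrier proved 2.6 kcal/mol too high. The barrier is that of a single starting conformer.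

Where does the step land? I get a reaction energy of -43.5 kcal/mol, from one end of the path to the other. The potential was built to copy ωB97M-V in def2-TZVPD.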